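Which bonds have to be made and which broken in `CC(=O)c1c[n:5][c:2]([N:1]=[N+:8]=[N-:7])cn1>>CC(=O)c1c[n:5]2[c:2](cn1)[n:1][n:8][n:7]2`? One bond has to be made, N5-N7, and none is drawn as broken. The step drawn here, read from left to right, is an azide-tetrazole ring closure.

Take nothing on trust and read the drawing atom by atom. The six-membered ring on the left holds two nitrogens, N5 and an unlabelled one, opposite each other. C2 stands next to N5 and carries the azide chain N1, N8, N7. The acetyl group stands on a ring carbon next to the unlabelled nitrogen, and it is drawn alike on both sides. On the left, N8 carries a formal plus charge and N7 a formal minus charge. On the right no formal charge is drawn, and N5, C2, N1, N8 and N7 make up a five-membered ring that shares N5 and C2 with the six-membered ring. Four of its atoms are nitrogen and one is carbon. Two further bonds deserve a sceptic's eye. On the left C2-N1 is drawn single and N8-N7 double; on the right both are bonds of the five-membered ring. A drawing carries no energies, so the path has to be followed.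

The level is B3LYP-D3(BJ)/def2-SVP in the gas phase and the energies are given in electronic energy, unless something else is named; a barrier is counted from the minimum at the reactant end of the path. Further, by bond order is meant the Wiberg bond order in the IAO basis.

The atoms to watch are N5 and N7. How far from each other do they stand, and at what energy? 3% into the stretch of the path in which the bonds change, the electronic energy at B3LYP-D3(BJ)/def2-SVP in the gas phase stands at 14.9 kcal/mol above the minimum at the reactant end of the path; N5-N7 is 2.42 Å long (bond order 0.10).

Where, then, does the transition state lie? The transition state lies at 50% of the stretch of the path in which the bonds change. How high does it stand? The calculation assigns it a 21.3 kcal/mol barrier in electronic energy above the minimum at the reactant end of the path at B3LYP-D3(BJ)/def2-SVP in the gas phase. Beside it stands a 20.8 kcal/mol barrier in electronic energy above the minimum at the reactant end of the path at ωB97M-V/def2-TZVP//B3LYP-D3(BJ)/def2-SVP in the gas phase.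

A sceptic asks for more than a place on the path. How far has the bond change come at that transition state? Judged by how far the bond change has come at the transition state, 39% (under 40% early, over 60% late), the transition state is early; the per cent of the stretch says where it lies on the way, which is another measure. And at what point of the stretch has N5-N7 come through the middle of its change? N5-N7 is half changed at 61% of the stretch of the path in which the bonds change. Along the path the bonds change in one stage.

What does N5-N7 look like on the other side of the transition state? 77% into the stretch of the path in which the bonds change, the electronic energy at B3LYP-D3(BJ)/def2-SVP in the gas phase stands at 17.2 kcal/mol above the minimum at the reactant end of the path; N5-N7 is 1.66 Å long (bond order 0.83). The point at 77% of that stretch is not the path's end: its energy stands 13.6 kcal/mol above the minimum at the product end of the path. The calculation finds a reaction energy of 3.6 kcal/mol in electronic energy between the minima at the two ends of the path at B3LYP-D3(BJ)/def2-SVP in the gas phase. B3LYP-D3(BJ)/def2-SVP puts this step's reaction energy too high: on the same geometries ωB97M-V/def2-TZVP gives -2.5 kcal/mol. Whether the step is uphill or downhill therefore depends on the level.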